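Two bonds have to be made in `C/[CH:5]=[CH:4]\[CH:1]=[CH2:9].C1CC([CH:2]=[O:6])C1>>C[C@@H:5]1[CH:4]=[CH:1][CH2:9][C@H:2](C2CCC2)[O:6]1`: C9-C2 and C5-O6. The carbon-oxygen double bond of the aldehyde, C2-O6, drops to a single bond. Along the diene chain, C9-C1 drops to a single bond, C4-C5 drops to a single bond, and C1-C4 rises to a double bond. The methyl group stays on C5 and the cyclobutyl group stays on C2, and the product is a six-membered ring that holds O6. As drawn, from left to right, this step is a hetero-Diels-Alder reaction of a diene with a heterodienophile.

At the saddle point the reacting atoms form a ring of six atoms, and the shape is exo, with the cyclobutyl group as the reference. That saddle point and the minima on both sides were optimised at B3LYP-D3(BJ)/def2-SVP. Every other level here is a single-point energy on those same structures. For anyone planning a reaction, a barrier always comes with a level attached, and the practical questions are plain. How far does the barrier for this step differ from level to level? Which way does each shift go? And what does the reaction energy read at each level?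

Unless something else is named, barriers are counted from the separated molecules and given in electronic energy, in the gas phase, at B3LYP-D3(BJ)/def2-SVP.

Begin with the level that shares its basis set with the geometry's own level and swaps the functional. Going from B3LYP-D3(BJ)/def2-SVP to ωB97X-D/def2-SVP//B3LYP-D3(BJ)/def2-SVP, in electronic energy in the gas phase, raises the barrier, counted from the separated molecules, by 3.6 kcal/mol. Next comes that same functional on the other basis set. Going from B3LYP-D3(BJ)/def2-SVP to ωB97X-D/6-311+G(d,p)//B3LYP-D3(BJ)/def2-SVP, in electronic energy in the gas phase, raises the barrier, counted from the separated molecules, by 5.7 kcal/mol. Last comes a different functional on that other basis set. Going from B3LYP-D3(BJ)/def2-SVP to M06-2X/6-311+G(d,p)//B3LYP-D3(BJ)/def2-SVP, in electronic energy in the gas phase, raises the barrier, counted from the separated molecules, by 4.4 kcal/mol.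

Now the barriers themselves, in the same sequence of levels, starting from the geometry's own. This step has a barrier that comes to 23.8 kcal/mol in electronic energy above the separated molecules at B3LYP-D3(BJ)/def2-SVP in the gas phase. With the functional swapped, the same saddle point carries a barrier that comes to 27.4 kcal/mol in electronic energy above the separated molecules at ωB97X-D/def2-SVP//B3LYP-D3(BJ)/def2-SVP in the gas phase. On the other basis set the step shows a barrier that comes to 29.5 kcal/mol in electronic energy above the separated molecules at ωB97X-D/6-311+G(d,p)//B3LYP-D3(BJ)/def2-SVP in the gas phase. The last of the four levels gives a barrier that comes to 28.2 kcal/mol in electronic energy above the separated molecules at M06-2X/6-311+G(d,p)//B3LYP-D3(BJ)/def2-SVP in the gas phase.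

Now the balance of the whole step, in the same sequence. The geometry's own level gives a reaction energy that comes to -29.5 kcal/mol in electronic energy between the separate, relaxed molecules of the two sides at B3LYP-D3(BJ)/def2-SVP in the gas phase. The swapped functional brings a reaction energy that comes to -35.3 kcal/mol in electronic energy between the separate, relaxed molecules of the two sides at ωB97X-D/def2-SVP//B3LYP-D3(BJ)/def2-SVP in the gas phase. The other basis set brings a reaction energy that comes to -29.0 kcal/mol in electronic energy between the separate, relaxed molecules of the two sides at ωB97X-D/6-311+G(d,p)//B3LYP-D3(BJ)/def2-SVP in the gas phase. The closing entry is a reaction energy that comes to -31.0 kcal/mol in electronic energy between the separate, relaxed molecules of the two sides at M06-2X/6-311+G(d,p)//B3LYP-D3(BJ)/def2-SVP in the gas phase.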